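`FC(F)[C:7]1=[CH:3][C:6](=[O:8])[C:9](=[O:1])[O:2]1>>FC(F)[C:7]([CH:3]=[C:6]=[O:8])=[O:2].[C-:9]#[O+:1]`

`C1CC([C:7]2=[CH:3][C:6](=[O:8])[C:9](=[O:1])[O:2]2)C1>>C1CC([C:7]([CH:3]=[C:6]=[O:8])=[O:2])C1.[C-:9]#[O+:1]`

Each of the two reactions drawn here, read from left to right, is a loss of carbon monoxide from a furan-2,3-dione to an alpha-oxoketene.

The single change between the two structures is the group on C7: a difluoromethyl group in the difluoromethyl member, a cyclobutyl group in the cyclobutyl member. The first is one carbon bearing two fluorines and a hydrogen; the second is a four-membered carbon ring attached through one of its carbons. Each reactant contains a five-membered ring of four carbons and one oxygen. Around that ring, C7 is double-bonded to C3, C3 is joined to C6, which carries O8, C6 is joined to C9, which carries O1, and C9 is joined to O2, which closes the ring on C7. In both members, O2-C9 and C9-C6 break in the same step, and the drawing shows no new bond between separate atoms. O2-C7 rises to a double bond, C3-C7 drops to a single bond, and C6-C3 rises to a double bond. C7 neither gains nor loses a neighbour, and it stands next to O2, an atom that loses a bond. C9 departs with O1 as carbon monoxide, the link between them drawn double in the ring and triple in the product. The other product is an open chain: C7 is now a carbonyl carbon, joined through C3 to the ketene unit of C6 and O8.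

Both members' barriers are counted from the reactant at its lowest located minimum; no structure is optimised anew in the solvent model: the geometries are the gas-phase ones; the numbers compared are electronic energies at B3LYP-D3(BJ)/def2-SVP; gaps of 1.0 kcal/mol or less are left uncalled.

In the gas phase one finds a barrier of 23.9 kcal/mol for the difluoromethyl member and of 29.8 kcal/mol for the cyclobutyl member, a gap of 5.9 kcal/mol with the difluoromethyl member as the lower.

For the difluoromethyl member the barrier in a conductor-like polarizable continuum model of acetonitrile is 26.8 kcal/mol, for the cyclobutyl member it is 32.8 kcal/mol; between the two lies a gap of 6.0 kcal/mol, the difluoromethyl member being the lower.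

From the gas phase to the conductor-like model of acetonitrile the difluoromethyl member's barrier moves by +2.9 kcal/mol and the cyclobutyl member's by +3.0 kcal/mol; the gap, the cyclobutyl member's barrier less the difluoromethyl member's, goes from +5.9 kcal/mol to +6.0 kcal/mol: a move of 0.1 kcal/mol.

Among 345 counted pairs that 238 reactions of the class form, barriers move by 3.0 kcal/mol in the median, gaps by 0.4 kcal/mol, each taken without its sign; in eight of ten pairs the gap moves by 0.9 kcal/mol at most; the order that is called in the gas phase, in 196 pairs, stands in the conductor-like model of acetonitrile in 183, is turned round in none and is too close to call in 13; this pair is among those counted.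

Turning to a further pair of the class, the gap in the conductor-like model of acetonitrile is usually found within 0.9 kcal/mol of the gap in the gas phase; against a gap's 0.4 kcal/mol, a barrier's own median move is 3.0 kcal/mol: twice as much or more; how true the continuum model is lies outside these numbers.

Worked on this pair: a move of 0.1 kcal/mol, within the allowance of 0.9 kcal/mol; the order of the two holds, with the difluoromethyl member the lower in the gas phase as in the conductor-like model of acetonitrile.

How often such an estimate holds was counted on some computed cases of the class; for further cases it may hold less often.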